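`Fc1ccc(/[N:5]=[CH:2]/[O:4][c:3]2ccccc2)cc1`

Two bonds carry this case, C3-N5 to be made and C3-O4 to be broken, and you can find both in `Fc1ccc(/[N:5]=[CH:2]/[O:4][c:3]2ccccc2)cc1>>Fc1ccc([N:5]([CH:2]=[O:4])[c:3]2ccccc2)cc1`. As drawn, from left to right, this step is a Chapman rearrangement.

Take the molecule on the left. What is it built from? A chain of three atoms, N5, C2 and O4, with a benzene ring at each end. N5 carries a para-fluorophenyl ring, and O4 carries a plain phenyl ring through C3. C2 stands between them, with a double bond to N5, a single bond to O4 and one hydrogen.

Now look at C3, the atom at the centre of the change. What are its neighbours? Two ring carbons and O4. The other five carbons of that ring each carry a hydrogen, with no substituent anywhere on it. And N5? As drawn, it has two bonded neighbours: C2 and a carbon of the fluorinated ring. Where is the fluorine? On the ring carbon opposite the one that holds N5, away from every bond on the list. Neither side carries a formal charge.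

Two more bonds change, both inside the chain: C2-N5 drops to a single bond, and O4-C2 rises to a double bond.

What is new in the product on the right? The C3-N5 bond and a carbon-oxygen double bond at C2. N5 now bears three carbons, two of them in rings, and C2 is a formyl carbon that bears O4 and its hydrogen.

Geometries from B3LYP-D3(BJ)/def2-SVP; on them electronic energies in the gas phase, barriers from the reactant at its lowest located minimum. The barrier of this step: 46.3 kcal/mol at B3LYP/def2-SVP; 44.8 kcal/mol at B3LYP-D3(BJ)/def2-SVP; the move, -1.5 kcal/mol. For that change the class's median is -0.3 kcal/mol over 102 steps computed alike; eight of ten lie between -1.2 kcal/mol and +0.2 kcal/mol; this step lies under the lower end of that span. The class's median move, -0.3 kcal/mol, is small: what counts on a next step of this class computed alike is the allowance: the barrier at B3LYP/def2-SVP with the median added came within 0.9 kcal/mol of the barrier at B3LYP-D3(BJ)/def2-SVP in eight of ten or more of these steps. On this step itself 46.3 kcal/mol with the median added gives 46.0 kcal/mol, 1.2 kcal/mol from the 44.8 kcal/mol at B3LYP-D3(BJ)/def2-SVP: outside that allowance.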